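`C[C:8](=O)[CH2:6][CH2:5]C(N)O`

The bonds to be made and broken, C8-H5, C5-H5 and C6-C8, and the bond C5-C6 that changes its order, carry labels on their carbon atoms in `C[C:8](=O)[CH2:6][CH2:5]C(N)O>>NC(O)[CH:5]=[CH2:6].C[CH:8]=O`. The class of this step gathers steps that start from one molecule, drawn from two public data sets and recomputed alike, in each of which, as here, a carbon-hydrogen bond forms, a carbon-carbon bond breaks, a carbon-hydrogen bond breaks and a carbon-carbon single bond becomes a double bond. The class takes in which changing bonds share an atom and leaves out all else in a structure; in size the members go up to 10 non-hydrogen atoms. The reactant `C[C:8](=O)[CH2:6][CH2:5]C(N)O` is an open chain of five carbons. At one end a methyl group stands on the ketone carbon C8, which also bears the carbonyl oxygen and is joined to the methylene carbon C6. C6 is joined to C5, another methylene carbon, and C5 carries H5 and the remaining chain carbon, which bears an amino group, a hydroxy group and one hydrogen. The hydrogen H5 passes from carbon to carbon within the one molecule: C8-H5 forms and C5-H5 breaks. C6-C8 breaks as well, and C5-C6 rises to a double bond. At the saddle point the reacting atoms H5, C5, C6 and C8 form a ring of four atoms. Two molecules result: `[CH2:6]=[CH:5]C(N)O`, whose new double bond joins C5, now bearing one hydrogen, to C6, now a methylene end; and `C[CH:8]=O`, an aldehyde in which C8 bears the former H5 in place of C6. Counted from the minimum at the reactant end of the path: electronic energies, gas phase, geometries from B3LYP-D3(BJ)/def2-SVP throughout. 74.7 kcal/mol at M06-2X/def2-TZVP, 75.7 kcal/mol at ωB97M-V/def2-TZVP: this step's barrier moves by +1.0 kcal/mol between the two. Over 309 steps of the class, computed alike, that change has a median of +0.2 kcal/mol; its middle eight tenths run from -1.6 kcal/mol to +1.3 kcal/mol: this step lies inside that span. The class's median move is small, +0.2 kcal/mol, so it is the allowance that counts; for a next step of this class computed alike, add the class's median to its barrier at M06-2X/def2-TZVP and allow 1.8 kcal/mol either way for the barrier at ωB97M-V/def2-TZVP: eight of ten or more of the counted steps lay inside. Taken as it is, this step's barrier at M06-2X/def2-TZVP misses the one at ωB97M-V/def2-TZVP by 1.0 kcal/mol; with the median added the sum reads 74.9 kcal/mol and misses by 0.8 kcal/mol: within the allowance. This step is itself among the 309 steps counted.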